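`COc1ccc([C:5]2=[C:10](C#N)[C:4](=[O:6])[C:8](=[O:9])[O:3]2)cc1>>COc1ccc([C:5]([C:10](C#N)=[C:4]=[O:6])=[O:3])cc1.[C-:8]#[O+:9]`

`CCC[C:5]1=[C:10](C#N)[C:4](=[O:6])[C:8](=[O:9])[O:3]1>>CCC[C:5]([C:10](C#N)=[C:4]=[O:6])=[O:3].[C-:8]#[O+:9]`

The two reactions shown share their class: either one, taken from left to right as drawn, is a loss of carbon monoxide from a furan-2,3-dione to an alpha-oxoketene.

Both members are built on the same core, and the bench chemist in me reads that part of the drawing straight away. Each left-hand side is one molecule: a five-membered ring with one oxygen in it, two neighbouring carbonyl groups and a cyano group. Going round the ring, the atoms run O3, C5, C10, C4, C8 and back to O3; C4 carries O6, C8 carries O9, and the cyano group hangs on C10. Each right-hand side is two molecules: an open-chain alpha-oxoketene and carbon monoxide.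

For both members the same two bonds are gone: O3-C8 and C8-C4. C8 and O9 now stand apart as carbon monoxide, where C8-O9 rises to a triple bond. In the open chain, O3-C5 rises to a double bond, giving a ketone at C5. C4-C10 rises to a double bond, giving the ketene unit of C10, C4 and O6. C10-C5 drops to a single bond. No pair of atoms is newly joined: every bond on the right links atoms that are already neighbours on the left.

The one change between the members is the group on C5: a 4-methoxyphenyl group in the 4-methoxyphenyl member, a propyl group in the propyl member. On both sides it sits directly on an atom whose bonds change: a ring carbon on the left, the ketone carbon on the right. Its methoxy group stands on the benzene ring position opposite the carbon joined to C5.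

Neither the kind of energy nor the medium changes: each number is an electronic reaction energy in the gas phase; a reaction energy is, for both members, the difference between the separate, relaxed molecules of the two sides, left-hand side subtracted from right-hand side; reaction energies are ranked with their signs, the more negative being the lower, and not ranked at 1.0 kcal/mol or less apart; at neither level is a structure relaxed again: reactants and products stand as optimised at B3LYP-D3(BJ)/def2-SVP.

The 4-methoxyphenyl member has a reaction energy of 28.5 kcal/mol at B3LYP-D3(BJ)/def2-SVP, the propyl member one of 23.2 kcal/mol: the propyl member is lower in reaction energy by 5.3 kcal/mol.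

For the reaction energy at B3LYP-D3(BJ)/def2-TZVP the calculation returns 21.7 kcal/mol for the 4-methoxyphenyl member and 16.7 kcal/mol for the propyl member: a difference of 5.0 kcal/mol, and the propyl member lies lower.

Subtracting the 4-methoxyphenyl member's reaction energy from the propyl member's gives the energy of a formal exchange: the propyl member's reaction forwards, the 4-methoxyphenyl member's backwards.

The 4-methoxyphenyl member's reaction energy shifts by -6.8 kcal/mol between B3LYP-D3(BJ)/def2-SVP and B3LYP-D3(BJ)/def2-TZVP; the propyl member's shifts by -6.5 kcal/mol: the difference goes from -5.3 kcal/mol to -5.0 kcal/mol, a change of 0.3 kcal/mol.

The count for this class covers 345 pairs built from 238 reactions: by size, reaction energies shift by 6.5 kcal/mol in the median and differences change by 0.3 kcal/mol; eight in ten differences change by no more than 0.7 kcal/mol; ranking is possible at B3LYP-D3(BJ)/def2-SVP for 200 pairs: at B3LYP-D3(BJ)/def2-TZVP the ranking comes out the same in 190, opposite in none, too close to call in 10; this pair is part of that count.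

Given a further pair from this class, take the difference at B3LYP-D3(BJ)/def2-TZVP to be its value at B3LYP-D3(BJ)/def2-SVP: within 0.7 kcal/mol of that value eight times out of ten; the ranking is kept in 190 of 200 ranked pairs; for a single reaction energy the median shift is 6.5 kcal/mol, two times the difference's 0.3 kcal/mol or more; whether either level is right in itself, these counts do not say.

This pair: a change of 0.3 kcal/mol in the difference, within the 0.7 kcal/mol that covers eight pairs in ten; at B3LYP-D3(BJ)/def2-SVP as at B3LYP-D3(BJ)/def2-TZVP, the lower reaction energy belongs to the propyl member.

How often such an estimate holds was counted on some computed cases of the class; for further cases it may hold less often.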